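Student: Which way does the aldehyde add to this methylated diene, and how far apart are the four barriers?

Start with what is drawn. The diene is `C[C:5]1=[CH:3]C[CH:9]=[CH:6]1`, a five-membered ring in which C3, C5, C6 and C9 carry the two double bonds and one methylene carbon links C3 to C9. The methyl group stands on C5, an inner carbon of the diene, and C3 is the terminus next to it. C9 is the terminus away from the methyl group, next to the unsubstituted C6. The partner is `FC(F)(F)[CH:7]=[O:4]`: C7 bears the trifluoromethyl group and one hydrogen, and it is doubly bonded to O4.

Two bonds form on every path, and the reacting atoms make a ring of six at the transition state. On the two para paths the new bonds are C9-C7 and C3-O4. On the two meta paths C3-C7 forms and C9-O4 forms. In each case C5-C6 rises to a double bond, while C3-C5, C6-C9 and C7-O4 each drop to a single bond. Each of the two pairings comes in an exo and an endo shape, which gives four products; the exo para one, for instance, is `CC1=C[C@H]2C[C@@H]1O[C@@H]2C(F)(F)F` and the endo meta one is `CC1=C[C@H]2C[C@@H]1[C@@H](C(F)(F)F)O2`.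

What would one say from the structures alone? The forecaster reasoned that the filled frontier orbital of the diene would meet the empty orbital of the carbonyl group. It reasoned that the methyl group on C5 should enlarge the coefficient on C3, and that C7 should carry the larger coefficient of the empty orbital. The forecaster expected that the meta pairing would therefore have the lower barriers. The forecaster thought that the trifluoromethyl group would bring only repulsion in the endo shape, so that exo should lie below endo within each pair, by a margin expected to be smaller than the regiochemical gap.

Now the energies, and a word on convention: what follows is electronic energy at ωB97M-V/def2-TZVP on geometries from B3LYP-D3(BJ)/def2-SVP in the gas phase wherever nothing else is named, with each barrier counted from the separated molecules. On the order of the four barriers, the blind forecast that the barriers would rise in the order the exo meta path, the endo meta path, the exo para path and the endo para path does not hold: in rising order of the barrier in electronic energy above the separated molecules at ωB97M-V/def2-TZVP//B3LYP-D3(BJ)/def2-SVP in the gas phase: the endo meta path, 8.4 kcal/mol; the endo para path, 10.0 kcal/mol, and the exo meta path, 10.3 kcal/mol, about the same; the exo para path, 12.4 kcal/mol. The spread is a range of 4.0 kcal/mol between the lowest and the highest value of the barrier in electronic energy above the separated molecules at ωB97M-V/def2-TZVP//B3LYP-D3(BJ)/def2-SVP in the gas phase in the series.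

For the verdict among the computed paths, the endo meta path is favoured over the endo para path, of the paths computed. As for the gap, the barrier in electronic energy above the separated molecules at ωB97M-V/def2-TZVP//B3LYP-D3(BJ)/def2-SVP in the gas phase of the endo meta path lies 1.6 kcal/mol below that of the endo para path. Against its exo sibling, the barrier in electronic energy above the separated molecules at ωB97M-V/def2-TZVP//B3LYP-D3(BJ)/def2-SVP in the gas phase of the endo meta path lies 1.9 kcal/mol below that of the exo meta path.

Next, how far have the new bonds come at each saddle point? For this, by bond order is meant the Wiberg bond order in the IAO basis, at B3LYP-D3(BJ)/def2-SVP. Take the endo meta path: C3-C7 stands at 52% of its change in bond order at the transition state of the endo meta path, and C9-O4 stands at 28% of its change in bond order. In the exo meta case, C3-C7 stands at 53% of its change in bond order at the transition state of the exo meta path, and C9-O4 stands at 27% of its change in bond order. Turning to the endo para path, C9-C7 stands at 52% of its change in bond order at the transition state of the endo para path, and C3-O4 stands at 30% of its change in bond order. For the exo para path, at the transition state of the exo para path, C3-O4 is less advanced than C9-C7.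

A single figure for this unevenness is the synchronicity. The optimised structures show a synchronicity of 0.70 at the transition state of the endo meta path and a synchronicity of 0.68 at the transition state of the exo meta path. The other pairing shows a synchronicity of 0.74 at the transition state of the endo para path and a synchronicity of 0.75 at the transition state of the exo para path.

Where along the way does each saddle point stand? The transition state of the endo meta path is central, and the transition state of the exo meta path is early. The transition state of the endo para path is central, and the transition state of the exo para path is central.

What about the product side? The four reaction energies come out as follows, in rising order of the reaction energy in electronic energy between the separate, relaxed molecules of the two sides at ωB97M-V/def2-TZVP//B3LYP-D3(BJ)/def2-SVP in the gas phase: the exo meta path, -22.0 kcal/mol, and the exo para path, -21.8 kcal/mol, and the endo meta path, -21.7 kcal/mol, and the endo para path, -21.2 kcal/mol, about the same.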